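Question: what barrier and what reaction energy does the step `CCC[C@@:3]1([C:1](C)=O)[CH:6]=[CH:2][CH:5]=[CH:9]1>>CCC[C:3]1=[CH:9][CH:5]=[CH:2][C@H:6]1[C:1](C)=O` have at each of three levels of theory, all taken on the same optimised structures?

C1-C6 has to form and C1-C3 has to break. In the reactant, C3 is a ring carbon that bears the propyl chain and the acyl group, whose carbonyl carbon is C1. The ring has five carbons, C3, C6, C2, C5 and C9, and its two double bonds are C6-C2 and C5-C9. The acyl group therefore moves from C3 to its ring neighbour C6, which carries a hydrogen on both sides of the step. The ring double bonds move as well: C6-C2 drops to a single bond, C5-C9 drops to a single bond, C2-C5 rises to a double bond and C3-C9 rises to a double bond. The step drawn here, read from left to right, is a [1,5]-sigmatropic shift of an acyl group around a cyclopentadiene ring.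

The saddle point and the minima on both sides were optimised at B3LYP-D3(BJ)/def2-SVP. The two remaining levels are single points on those structures. How high is the saddle point above the reactant at the level of the optimisation, how do the two sides of the step compare, and what do the two remaining levels give for the same saddle point and minima?

Energies are given in electronic energy at B3LYP-D3(BJ)/def2-SVP in the gas phase, unless something else is named, and a barrier is counted from the reactant at its lowest located minimum. For the climb to the saddle point, the calculation gives a barrier of 18.8 kcal/mol in electronic energy above the reactant at its lowest located minimum at B3LYP-D3(BJ)/def2-SVP in the gas phase. Between the two sides of the step stands a reaction energy of -3.8 kcal/mol in electronic energy between the separate, relaxed molecules of the two sides at B3LYP-D3(BJ)/def2-SVP in the gas phase.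

The saddle point now comes out with a barrier of 21.6 kcal/mol in electronic energy above the reactant at its lowest located minimum at ωB97M-V/def2-TZVP//B3LYP-D3(BJ)/def2-SVP in the gas phase. The two sides of the step are separated by a reaction energy of -2.8 kcal/mol in electronic energy between the separate, relaxed molecules of the two sides at ωB97M-V/def2-TZVP//B3LYP-D3(BJ)/def2-SVP in the gas phase. Set against B3LYP-D3(BJ)/def2-SVP, ωB97M-V/def2-TZVP//B3LYP-D3(BJ)/def2-SVP raises the barrier, counted from the reactant at its lowest located minimum, by 2.9 kcal/mol, both in electronic energy in the gas phase.

The same saddle point has a barrier of 21.1 kcal/mol in electronic energy above the reactant at its lowest located minimum at ωB97X-D/6-311+G(d,p)//B3LYP-D3(BJ)/def2-SVP in the gas phase. For the two sides of the step, the computed value is a reaction energy of -3.5 kcal/mol in electronic energy between the separate, relaxed molecules of the two sides at ωB97X-D/6-311+G(d,p)//B3LYP-D3(BJ)/def2-SVP in the gas phase. Set against B3LYP-D3(BJ)/def2-SVP, ωB97X-D/6-311+G(d,p)//B3LYP-D3(BJ)/def2-SVP raises the barrier, counted from the reactant at its lowest located minimum, by 2.4 kcal/mol, both in electronic energy in the gas phase.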